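The forecaster got the structures, the bonds that change, the level, the medium and the question, and it got no number from the calculation: no barrier, no length, no charge. So start where it started. The step as drawn: `C=C/[CH:4]=[N+:6](/C)[CH2-:8].C[C:7]#[C:5]CC#N>>C=C[C@H:4]1[N:6](C)[CH2:8][C:5](CC#N)=[C:7]1C`. The step drawn here, read from left to right, is a 1,3-dipolar cycloaddition of an azomethine ylide to an alkyne. Partner A is `C=C/[CH:4]=[N+:6](\[CH2-:8])C`, which bears C4, N6 and C8, and partner B is `C[C:7]#[C:5]CC#N`, which bears C5 and C7.

Reading the drawing: C4 carries the vinyl group, N6 carries a methyl and the formal positive charge, and C8 is a bare methylene end with the formal negative charge. On partner B, C7 carries a methyl and C5 carries the cyanomethyl group, whose cyano group stands one carbon away from the triple bond. C4-C7 and C8-C5 form, and C4-N6 drops to a single bond. C7-C5 is triple on the left and double on the right. The product is a five-membered ring of C4, N6, C8, C5 and C7, with the vinyl group on C4.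

Now the forecast. From the structures one would expect C8 to be the more open and more nucleophilic end of the ylide. The vinyl group on C4 was thought to conjugate with the ylide and hold back the bond at that end. The forecaster reasoned that the cyano group would act only inductively, so the alkyne should be nearly symmetric and the ylide should set the difference between the two forming bonds. At the transition state C8-C5 should be the shorter of the two, and both should still be long. The forecaster reasoned that a reactive, high-lying ylide and the energy released by two new sigma bonds would make the transition state early. The forecaster judged that the alkyne lacked a true activating group and that the vinyl on C4 would mildly stabilise the ylide, so both would add to the barrier.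

Now the calculation, geometry first. The path has a single stage. The optimised saddle point has C8-C5 measuring 2.29 Å at the transition state. The forecast of 2.25 Å for C8-C5 came out 0.04 Å too short, which counts as a hit. The other forming bond comes with C4-C7 measuring 2.66 Å. The forecast of 2.50 Å for C4-C7 came out 0.16 Å too short. For scale, the finished ring has C8-C5 measuring 1.51 Å at the product end of the path and C4-C7 measuring 1.52 Å.

By bond order is meant the Wiberg bond order in the IAO basis, by charge the IAO charge, at B3LYP-D3(BJ)/def2-SVP. With that settled, how far have the bonds come at the saddle point? The two forming bonds stand at a bond order of 0.28 for C8-C5 at the transition state and a bond order of 0.16 for C4-C7. Among the bonds already drawn in the partners, the same structure has a bond order of 1.29 for C4-N6, a bond order of 2.51 for C7-C5 and a bond order of 1.32 for N6-C8. C8-C5 has made 27% of its change in bond order, and C4-C7 has made 16% of its change in bond order. The two forming bonds have made 22% of their change in bond order on average, with a synchronicity of 0.76 at the transition state. As to where the saddle point stands along the path, the blind forecast that the transition state would be early holds: the transition state is early.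

Charges go beside their starting values. Partner B starts out with C5 with a charge of -0.09 e at the reactant end of the path and C7 with a charge of -0.01 e. The saddle point then has C5 with a charge of -0.10 e at the transition state and C7 with a charge of -0.06 e. Partner A starts out with C4 with a charge of -0.19 e at the reactant end of the path and C8 with a charge of -0.34 e. At the saddle point these carbons have C4 with a charge of -0.12 e at the transition state and C8 with a charge of -0.27 e.

Then the frontier orbitals of the separate partners, starting with the HOMO of partner A at -4.2 eV at B3LYP-D3(BJ)/def2-SVP and the LUMO of partner A at -0.9 eV at B3LYP-D3(BJ)/def2-SVP. Beside them stand the HOMO of partner B at -7.5 eV at B3LYP-D3(BJ)/def2-SVP and the LUMO of partner B at 0.3 eV at B3LYP-D3(BJ)/def2-SVP. The gap from the HOMO of partner B to the LUMO of partner A at B3LYP-D3(BJ)/def2-SVP, 6.6 eV, is larger than the gap from the HOMO of partner A to the LUMO of partner B at B3LYP-D3(BJ)/def2-SVP, 4.6 eV.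

For the energies, unless something else is named, barriers are counted from the complex of the two partners and given in free energy (harmonic, 1 atm), in the gas phase, at ωB97M-V/def2-TZVP//B3LYP-D3(BJ)/def2-SVP. Getting the partners into shape is the first cost to look at. The electronic distortion energy of partner A at B3LYP-D3(BJ)/def2-SVP in the gas phase, 6.0 kcal/mol, is smaller than that of partner B, 9.9 kcal/mol. Between the two at that geometry, the calculation has an electronic interaction energy of -19.0 kcal/mol between the two distorted partners at the transition state at B3LYP-D3(BJ)/def2-SVP in the gas phase. The step as a whole comes with a reaction energy of -68.4 kcal/mol at ωB97M-V/def2-TZVP//B3LYP-D3(BJ)/def2-SVP in the gas phase, in free energy (harmonic, 1 atm), between the minima at the two ends of the path. That leaves the height of the saddle point. Keeping the structures of the saddle point and of the minima on both sides as B3LYP-D3(BJ)/def2-SVP gave them, the barrier in free energy (harmonic, 1 atm) above the complex of the two partners in the gas phase is 10.4 kcal/mol at B3LYP-D3(BJ)/def2-SVP, 12.1 kcal/mol at M06-2X/6-311+G(d,p), 9.9 kcal/mol at PBE0-D3(BJ)/def2-TZVP, 12.8 kcal/mol at ωB97X-D/6-311+G(d,p) and 11.6 kcal/mol at ωB97M-V/def2-TZVP. The blind forecast of 17.0 kcal/mol for the barrier in free energy (harmonic, 1 atm) above the complex of the two partners at ωB97M-V/def2-TZVP//B3LYP-D3(BJ)/def2-SVP in the gas phase came out 5.4 kcal/mol too high.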